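The forecaster could see the two drawn reactants, the drawn product and the list of bonds that change. It had no geometry and no energy from any calculation. The reactants are ethane, `C[CH3:9]`, and the second partner, `O[C:6](=[C:3]=[NH:5])[CH:2]=[O:7]`. The product is one molecule, `[H]/[N:5]=[C:3](\[C:6](O)=[CH:2]/[OH:7])[CH2:9]C`.

Anyone can read the bookkeeping off these drawings. C9-C3 forms and O7-H9 forms, while C9-H9 breaks. The atoms H9, C9, C3, C6, C2 and O7 make up a ring of six reacting atoms at the transition state. In the drawings C2-O7 drops to a single bond, C6-C2 rises to a double bond, and C6-C3 drops to a single bond.

On the height of the barrier, the forecaster reasoned that the receiving partner was well prepared for the step. It thought that C3 would take up a carbon readily and that O7 would take up a hydrogen readily. The forecaster judged that ethane would be the difficult partner, since it was thought to offer nothing that weakens its carbon-hydrogen bond. The forecaster argued that ethane would have to be distorted heavily before the new bonds could pay anything back. A barrier above that of ordinary pericyclic steps was therefore expected.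

On the look of the transition state, the forecaster weighed two pulls. An energy release was expected to hold the transition state near the reactant side, and the hard cleavage of the bond to hydrogen was expected to push it toward the product side. The forecaster concluded that the transition state would be central. It would then show a forming carbon-carbon bond still long and a breaking bond to hydrogen clearly stretched.

Now the saddle point itself. The geometry from the calculation has C9-C3 at 2.13 Å and O7-H9 at 1.34 Å and C9-H9 at 1.31 Å at the transition state. A word on definitions is needed here: bond orders are Wiberg bond orders in the IAO basis and charges are IAO charges, at B3LYP-D3(BJ)/def2-SVP on the data set's geometries. On how far each has come: C9-C3 has made 39% of its change in bond order at the transition state, and O7-H9 has made 40% of its change in bond order. For the breaking bond, C9-H9 has made 52% of its change in bond order. Over the set, on average the three forming and breaking bonds stand at 43% of their change in bond order. The calculation also gives a synchronicity of 0.91 at the transition state. In the carbon and oxygen backbone of the ring it finds C2-O7 with a bond order of 1.45 at the transition state, C6-C2 with a bond order of 1.37 and C6-C3 with a bond order of 1.27.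

Next come the energies, and their convention is this: what follows is electronic energy at B3LYP-D3/TZVP in the gas phase wherever nothing else is named, with each barrier counted from the separate reactants, each as the data set optimised it on its own. The energies are the RGD1 data set's own, at B3LYP-D3/TZVP; the set assigned the saddle point to this reaction with a trained classifier and reports no path followed from it at a DFT level; bond orders and charges are ours, at B3LYP-D3(BJ)/def2-SVP on the data set's geometries. For the forward step the calculation gives a barrier of 51.3 kcal/mol in electronic energy at B3LYP-D3/TZVP in the gas phase (above the separate reactants, each as the data set optimised it on its own). Between the two sides it gives a reaction energy of -8.8 kcal/mol in electronic energy at B3LYP-D3/TZVP in the gas phase (between the molecules of the two sides, each as the data set optimised it on its own). For the way back it gives a reverse barrier of 60.1 kcal/mol in electronic energy at B3LYP-D3/TZVP in the gas phase (above the product as the data set optimised it on its own).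

The verdicts follow, item by item. On the energy: the blind forecast of 50.0 kcal/mol for the barrier in electronic energy at B3LYP-D3/TZVP in the gas phase (above the separate reactants, each as the data set optimised it on its own) came out 1.3 kcal/mol too low, which counts as a hit. On the character of the saddle point: the blind forecast that the transition state would be central holds: this is a central transition state. On the new carbon-carbon bond: the blind forecast of 2.20 Å for C9-C3 at the transition state came out 0.07 Å too long, which counts as a hit. On the bond from carbon to hydrogen: the forecast of 1.42 Å for C9-H9 came out 0.11 Å too long, which counts as a hit.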